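Start with the bonds that change in `[H]/N=[C:3](/N)[CH:4](C)/[N:6]=[CH:8]/C>>C[C-:8]=[N+:6]=[CH:4]C.[H]/N=[CH:3]/N`. The reactant as drawn is an amidine whose central carbon is joined to a methyl-bearing carbon, which in turn carries an imine nitrogen. The imine carbon holds a methyl group and a hydrogen. C3-H8 forms, C8-H8 breaks and C4-C3 breaks, giving two fragments: the amidine with a new hydrogen, and a chain drawn with a carbanion beside a cationic nitrogen. In the calculation, where the path ends, the product molecules lie side by side in one complex.

Reactant end of the path, transition state, product end: in that order, the Wiberg orders (IAO basis, at B3LYP-D3(BJ)/def2-SVP) of the bonds that change: C3-H8 0.01, 0.58, 0.92; C8-H8 0.91, 0.34, 0.00; C4-C3 0.95, 0.35, 0.00; C4-N6 0.99, 1.31, 1.63. The synchronicity at the transition state is 0.99: it is counted only over the bonds that form or break (C3-H8, C8-H8 and C4-C3), not over those that only change their order, and 1 would mean that all of them have gone through the same share of their change in bond order. H8 is the hydrogen drawn on the imine carbon C8 in the reactant and on the amidine carbon C3 in the product. C3-H8 and C8-H8 make up 49% and 46% of the stretching of the three forming and breaking bonds in the transition state's imaginary mode (927i cm-1): the largest shares.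

Atom by atom, the IAO charge, at B3LYP-D3(BJ)/def2-SVP, in e at the reactant end of the path, the transition state, the product end: C8 0.05, 0.02, -0.10; H8 0.10, 0.09, 0.10; C3 0.25, 0.12, 0.14; C4 -0.03, -0.02, -0.08; N6 -0.29, -0.14, -0.02. C3 is the central carbon of the amidine group, flanked by its two nitrogens, and the largest shift toward negative charge among the named atoms on the way to the transition state is C3's: 0.13 e. N6 is the imine nitrogen, drawn between C4 and C8 on both sides of the arrow and written as a cationic nitrogen in the product. N6 sits next to the C8-H8 bond, being bonded to C8, and is an end of neither bond to H8. For this imine nitrogen, on the way to the transition state N6 has become more positive by 0.15 e: the largest such shift among the named atoms. About half of the shift in charge on the named atoms is done by the transition state.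

For the step in which the amidine group and H8 leave the imine chain, the calculation gives a 77.4 kcal/mol barrier in electronic energy above the minimum at the reactant end of the path at ωB97M-V/def2-TZVP//B3LYP-D3(BJ)/def2-SVP in the gas phase.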